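Let us read off the board what sits on and next to the reacting atoms: `CO[C:4](C)=[C:2]=O.COC(C[CH:5]=[O:6])OC>>COC(C[C@@H:5]1[C@:4](C)(OC)[C:2](=O)[O:6]1)OC`. In the left-hand molecule C4 carries a methoxy group and a methyl group and no hydrogen, and it is doubly bonded to C2. C2 has only two neighbours, C4 and its own oxygen, with a double bond to each. In the second molecule C5 carries one hydrogen and a methylene group, and it is doubly bonded to O6. That methylene leads on to a carbon with two methoxy groups.

The molecule on the right has a four-membered ring. Its members are C2, C4, C5 and O6. C4 keeps its methyl and methoxy groups there, C5 keeps its hydrogen and its side chain, and C2 keeps its oxygen outside the ring. Both C4 and C5 are drawn there with a defined configuration. We have two new bonds on the board: C4-C5 forms, and C2-O6 forms. C4-C2 drops to a single bond, and C5-O6 drops to a single bond.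

As drawn, from left to right, this step is a [2+2] cycloaddition of a ketene with a carbonyl compound to a beta-lactone.

Before any number, what would one look for in these structures alone? The forecaster reasoned that C2 would be the most electrophilic atom present and O6 the nucleophilic site. It expected the lone pair of O6 to reach C2 first, with little interference. It thought that C4-C5 would lag because the ketene would have to twist before C4 could reach C5. The forecaster pictured both bonds forming in a single stage, with the transition state roughly midway along the path. The forecaster argued that the methoxy group on C4 would lower the barrier somewhat compared with a bare ketene. It reasoned that neutral partners building a four-membered ring would still need activation, and it guessed a figure for that barrier.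

Now we follow the path from the reactant end. For every energy from here on, barriers are counted from the complex of the two partners; unless something else is named they are given in electronic energy, in the gas phase, at B3LYP-D3(BJ)/def2-SVP. For the bonds, bond orders are Wiberg bond orders in the IAO basis and charges are IAO charges. At each stop we watch two things: the length of each new bond and its bond order. Our opening stop is on the climb, and the two bonds to read there are C4-C5 and C2-O6. At 24% of the stretch of the path in which the bonds change the electronic energy at B3LYP-D3(BJ)/def2-SVP in the gas phase is 18.3 kcal/mol above the complex of the two partners, with C4-C5 at 2.65 Å (bond order 0.12), C2-O6 at 1.77 Å (0.40).

Next we ask where the top of the path sits. The transition state lies at 33% of the stretch of the path in which the bonds change. And how do the same two bonds look at that top? At 33% of the stretch of the path in which the bonds change the electronic energy at B3LYP-D3(BJ)/def2-SVP in the gas phase is 19.6 kcal/mol above the complex of the two partners, with C4-C5 at 2.56 Å (bond order 0.25), C2-O6 at 1.59 Å (0.62).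

How high is that top? The calculation gives a barrier of 19.6 kcal/mol in electronic energy above the complex of the two partners at B3LYP-D3(BJ)/def2-SVP in the gas phase. Beside it stands a barrier of 23.6 kcal/mol in electronic energy above the complex of the two partners at ωB97M-V/def2-TZVP//B3LYP-D3(BJ)/def2-SVP in the gas phase. On the height, the blind forecast of 30.0 kcal/mol for the barrier in electronic energy above the complex of the two partners at B3LYP-D3(BJ)/def2-SVP in the gas phase lies 10.4 kcal/mol over the calculated value. As for the position of the saddle point, the blind forecast that the transition state would be central holds: judged by how far the bond changes have come, the transition state is central.

Do the two bonds change together or one after the other? We put the same question to each new bond in turn. At the transition state, C4-C5 is less advanced than C2-O6. C2-O6 reaches half of its change at 30% of the stretch of the path in which the bonds change, and C4-C5 reaches half of its change at 53% of that stretch. The blind forecast that C2-O6 would change before C4-C5 along the path holds: along the path C4-C5 lags behind C2-O6. The overall course of the path: the forecast that the path would run in one stage holds: along the path the bonds change in one stage.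

Past the saddle point we read the same lengths and bond orders once more. At 51% of the stretch of the path in which the bonds change the electronic energy at B3LYP-D3(BJ)/def2-SVP in the gas phase is 17.8 kcal/mol above the complex of the two partners, with C4-C5 at 2.35 Å (bond order 0.46), C2-O6 at 1.46 Å (0.81). At 51% of that stretch the path is not yet at its end: the energy there lies 54.1 kcal/mol above the minimum at the product end of the path. The step has a -36.3 kcal/mol reaction energy in electronic energy between the minima at the two ends of the path at B3LYP-D3(BJ)/def2-SVP in the gas phase.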